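How high is the barrier in this step, and what does its transition state look like?

Begin with what the forecaster could see: the structures, the bonds that change, the level, the medium and what was asked. It could see no number of the calculation. So we will do the same and start from the drawing: `C1CC1[C:4]#[CH:3].C[BH:5]C>>C[B:5](C)[C:4](C1CC1)=[CH2:3]`. As drawn, from left to right, this step is a hydroboration of an alkyne by a free monomeric borane, boron and hydrogen adding to one side over four centres. Partner A is `[CH:3]#[C:4]C1CC1`, which bears C3 and C4, and partner B is `C[BH:5]C`, which bears B5 and H5.

Read the atoms one at a time. C3 is the end carbon of the alkyne and carries one hydrogen. C4 is the inner carbon and bears the cyclopropyl group. B5 bears two methyl groups and H5. On the product side, B5 stands on C4 and the former H5 stands on C3. C4-B5 and C3-H5 form, B5-H5 breaks, and the triple bond between C4 and C3 is drawn as a double bond in the product.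

Now follow the forecaster's thinking. The forecaster reasoned that boron would engage the alkyne first through the pi system. It reasoned that H5 would slide over to C3 only then. The forecaster thought the empty orbital on boron would already be interacting with the pi cloud in the complex of the two partners. It expected the cyclopropyl group to add donor stabilisation as well, and it settled on a figure for the barrier from that complex. At the transition state, the forecaster pictured C4-B5 as advanced but still long. From the structures one would expect H5 to stay mostly bound to boron at that point, with a long distance to C3. The forecaster concluded that the transition state should lie early, since the hydrogen transfer would lag and the alkyne would be only moderately bent.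

Now to the calculation, and to the height of the climb. Unless something else is named, an energy here is an electronic energy at ωB97M-V/def2-TZVP on geometries from B3LYP-D3(BJ)/def2-SVP in the gas phase, and a barrier is counted from the complex of the two partners. With the saddle point and the minima on both sides kept as optimised at B3LYP-D3(BJ)/def2-SVP, the barrier in electronic energy above the complex of the two partners in the gas phase comes to 5.9 kcal/mol at B3LYP-D3(BJ)/def2-SVP, 7.8 kcal/mol at B3LYP/6-31G(d), -0.5 kcal/mol at PBE0-D3(BJ)/def2-SVP, 4.3 kcal/mol at ωB97X-D/def2-SVP and 6.6 kcal/mol at ωB97M-V/def2-TZVP. The blind forecast of 12.0 kcal/mol for the barrier in electronic energy above the complex of the two partners at ωB97M-V/def2-TZVP//B3LYP-D3(BJ)/def2-SVP in the gas phase lies 5.4 kcal/mol over the calculated value.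

Past the saddle point, the step runs down to its product. Next comes a reaction energy of -43.4 kcal/mol in electronic energy between the minima at the two ends of the path at ωB97M-V/def2-TZVP//B3LYP-D3(BJ)/def2-SVP in the gas phase.

What does reaching the saddle point cost each partner? The electronic distortion energy of partner A at B3LYP-D3(BJ)/def2-SVP in the gas phase, 6.3 kcal/mol, is smaller than that of partner B, 18.8 kcal/mol. Against those costs stands an electronic interaction energy of -24.5 kcal/mol between the two distorted partners at the transition state at B3LYP-D3(BJ)/def2-SVP in the gas phase.

Which pair of frontier orbitals lies closer? Here are the separate partners, starting with partner A, which has the HOMO of partner A at -6.8 eV at B3LYP-D3(BJ)/def2-SVP and the LUMO of partner A at 0.9 eV at B3LYP-D3(BJ)/def2-SVP. Partner B has the HOMO of partner B at -8.3 eV at B3LYP-D3(BJ)/def2-SVP and the LUMO of partner B at -0.7 eV at B3LYP-D3(BJ)/def2-SVP. The gap from the HOMO of partner A to the LUMO of partner B at B3LYP-D3(BJ)/def2-SVP, 6.1 eV, is smaller than the gap from the HOMO of partner B to the LUMO of partner A at B3LYP-D3(BJ)/def2-SVP, 9.2 eV.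

Now the geometry, one bond at a time, beginning with the bond from boron to carbon. The optimised structures have C4-B5 at 1.58 Å at the product end of the path and C4-B5 at 1.79 Å at the transition state. The forecast of 1.95 Å for C4-B5 is 0.16 Å longer than the calculated value.

The bond from H5 to carbon comes next, with C3-H5 at 1.09 Å at the product end of the path and C3-H5 at 1.83 Å at the transition state. On this distance, the forecast of 1.55 Å for C3-H5 is 0.28 Å shorter than the calculated value.

The bond that breaks has B5-H5 at 1.21 Å at the reactant end of the path and B5-H5 at 1.25 Å at the transition state.

The saddle point itself has a single imaginary frequency of 267i cm-1. Three bonds share the motion in that mode. C3-H5 makes up 80% of the stretching of the three forming and breaking bonds in the imaginary mode, C4-B5 makes up 19% of the stretching of the three forming and breaking bonds in the imaginary mode and B5-H5 makes up 1% of the stretching of the three forming and breaking bonds in the imaginary mode.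

Lengths tell one part of the story, and electrons tell another. By bond order is meant the Wiberg bond order in the IAO basis, by charge the IAO charge, at B3LYP-D3(BJ)/def2-SVP. Charge moves between the molecules on the way up: partner A has given up 0.23 e of charge at the transition state, and partner B has taken up 0.23 e of charge at the transition state.

Now look at the bonds themselves. The saddle point has C4-B5 with a bond order of 0.52 at the transition state and C3-H5 with a bond order of 0.13. Beside these stand B5-H5 with a bond order of 0.76 and C4-C3 with a bond order of 2.25.

How far has each bond come? C4-B5 has made 49% of its change in bond order, C3-H5 has made 13% of its change in bond order and B5-H5 has made 22% of its change in bond order. The three forming and breaking bonds have made 28% of their change in bond order on average. Along the path the bonds change in one stage, and along the path C4-B5 changes before C3-H5. As to the position of the saddle point on the path, the blind forecast that the transition state would be early holds: the saddle point is early.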